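`C[CH2:7][N:3](N)[CH:5]=O`

The ring of atoms in which the bonds change has four members at the saddle point, H7, C7, N3 and C5, in the reaction drawn as `C[CH2:7][N:3](N)[CH:5]=O>>C/[CH:7]=[N:3]\N.O=[CH2:5]`. The steps of one class all share one pattern of changing bonds between the same elements; in this step a carbon-hydrogen bond forms, a carbon-hydrogen bond breaks, a carbon-nitrogen bond breaks and a carbon-nitrogen single bond becomes a double bond; the members are steps that start from one molecule, taken from two public data sets and computed anew. Of a structure only the changing bonds, and which of them have an atom in common, decide on membership; 10 non-hydrogen atoms is the largest member's size. The reactant `C[CH2:7][N:3](N)[CH:5]=O` is a single open-chain molecule built round N3. That nitrogen carries three groups: an ethyl group bound through its methylene carbon C7, a formyl group bound through C5, and an amino group. C7 bears a methyl group and two hydrogens, one of which is H7, the atom that changes partner. C5 bears one hydrogen and a double bond to oxygen. Four bonds are involved in the step: C7-H7 breaks, a new bond C5-H7 forms, N3-C5 breaks, and C7-N3 rises to a double bond. The products are two separate molecules. In `C/[CH:7]=[N:3]\N`, what is new is the carbon-nitrogen double bond: C7 now bears the methyl group and one hydrogen, and N3 bears the amino group. In `[CH2:5]=O`, formaldehyde, C5 now bears two hydrogens, the former H7 among them, and its oxygen. Measured from the minimum at the reactant end of the path, the two barriers share one level, B3LYP-D3(BJ)/def2-SVP in the gas phase, which also gave geometries and harmonic frequencies; in this class one molecule passes through the saddle point. Zero-point energy is what a molecule's vibrations keep at absolute zero; a barrier takes in its change from starting point to saddle point. For this step the calculation gives 83.6 kcal/mol in electronic energy and 80.0 kcal/mol with zero-point energy: its correction is -3.6 kcal/mol. 83 steps counted for the class: a median correction of -4.1 kcal/mol, four in five between -5.1 kcal/mol and -3.6 kcal/mol; this step's correction lies at the upper end of that range. To estimate a further step of this class, take 4.1 kcal/mol off its electronic barrier and expect to be within 1.0 kcal/mol, as for at least four in five counted steps. Applied here the rule yields 79.5 kcal/mol, the calculation 80.0 kcal/mol; that leaves 0.5 kcal/mol, which is inside the margin.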